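Take the molecule as drawn: `O=[N+]([O-])c1ccc2c(c1)s[c:1]([NH:3][C:8](=[O:2])/[CH:5]=[CH:7]/c1ccccc1)[n:4]2`. Start at the nitro group on the benzene ring, which is fused to a thiazole ring whose sulfur and N4 both sit on the shared carbons. Walk round to C1, the thiazole carbon held between sulfur and N4, and step off the ring to N3, which carries H3. N3 is bonded to C8, the carbonyl carbon holding O2, and from C8 the chain runs through the carbon-carbon double bond C5 and C7 to a phenyl ring at the far end. What happens here is a rotation around the bond from carbon to nitrogen in an N-aryl amide. The amide is the hinge between two arms: the fused rings on the N3 side, the alkene and phenyl on the C8 side. At one end of the moving bond sits O2; at the other end sit H3 and the ring carbon C1. The neural network potential OrbMol v2 gave structures and energies.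

The drawing leaves these open. Which of C1 and H3 faces O2, and do they swap? How far does C8-N3 stretch at the top of the turn, and does N3 stay flat or pucker? Does the alkene arm sit still or join in, and does the ring tilt about N3-C1? What does the whole turn cost?

First, the sides. C1 and H3 trade places: C1 is on the side of O2 in the first minimum, H3 in the second minimum. In the first minimum the dihedral angle O2-C8-N3-H3 is about 175°, at the saddle point 74°, in the second minimum about 10°. The torsion O2-C8-N3-C1 is about -5° in the first minimum, -64° in the transition structure and about -150° in the second minimum. At the transition state C1 and H3 straddle the carbonyl plane and lean toward O2.

Now the bonds. C8-N3 passes from 1.38 Å through 1.46 Å at the saddle to 1.40 Å. C8-O2 passes from 1.22 Å through 1.20 Å at the transition state to 1.21 Å. At the saddle point the total of the bond angles around N3 comes to about 345°; it is 360° in the first minimum and 357° in the second minimum.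

Then the two arms. C8-C5 turns as well on the way, and the departure from flat about C8-C5 goes from about 25° in the first minimum to about 5° in the transition structure and to about 45° in the second minimum. The tilt about N3-C1, counted from flat, goes from about 0° in the first minimum to about 25° at the saddle point and to about 5° in the second minimum. OrbMol v2 approximates ωB97M-V with def2-TZVPD.

Last, the energies. Energies are gas-phase electronic energy, counted from the starting form. The full turn from the first minimum costs a 13.2 kcal/mol barrier. The path started from one initial conformer. The end lies 5.9 kcal/mol above the start, leaving 7.3 kcal/mol for the reverse step. Just one of the two paths over the top was computed.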